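Let us begin at the reactant end of the path, with every bond as drawn on the left of this reaction: `c1cc([C:4]#[N+:5][CH-:8]/[CH:6]=[CH:2]\[CH3:1])co1>>c1cc(/[CH:4]=[N:5]/[CH:8]=[CH:6]\[CH:2]=[CH2:1])co1`. As drawn, from left to right, this step is a [1,6] shift of hydrogen from a methyl group, cis to the dipole on the far carbon of the vinyl group, to the nitrile carbon of a C-vinyl nitrile ylide, giving a 2-azatriene.

Read the left side with me. A five-membered ring with one oxygen atom holds C4 on one of its carbons. C4 has a triple bond to N5, and N5 bears the positive formal charge. N5 is joined to C8, which has one hydrogen and the negative formal charge. A single bond links C8 to C6, a double bond links C6 to C2, and a single bond links C2 to the methyl carbon C1. One of the three hydrogens on C1 is H1; keep your eye on that one.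

Now the right side. The former H1 sits on C4, C4 has a double bond to N5, and the formal charges are gone. C8 and C6 share a double bond, C2 and C1 share another, and C1 is a methylene end. Walk from C1 through C2, C6, C8 and N5 to C4 and you count six atoms. So one bond forms, H1-C4, and one bond breaks, H1-C1. Along the chain, C1-C2 rises to a double bond, C2-C6 drops to a single bond and C6-C8 rises to a double bond.

For the path itself, what follows is electronic energy at B3LYP-D3(BJ)/def2-SVP in the gas phase, with each barrier counted from the minimum at the reactant end of the path, wherever nothing else is named. For the bonds, by bond order is meant the Wiberg bond order in the IAO basis.

Take H1 and its two neighbours in this story, C4 and C1. What are the distances from H1 to each of them at our opening point? 4% into the stretch of the path in which the bonds change, the electronic energy at B3LYP-D3(BJ)/def2-SVP in the gas phase stands at 3.9 kcal/mol above the minimum at the reactant end of the path; H1-C4 is 2.14 Å long (bond order 0.05), H1-C1 is 1.11 Å long (0.90).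

Where does the transition state lie? The transition state is reached at 63% of the stretch of the path in which the bonds change.

Is it early or late, going by H1-C4 and H1-C1? Early or late is judged here by the bond orders: on average the two forming and breaking bonds have come 44% of their way at the transition state (early under 40%, late over 60%), which makes it central; the place on the way, in per cent of the stretch, is a second measure.

How high is the climb for H1 on its way from C1 to C4? The calculation gives a barrier of 11.2 kcal/mol above the minimum at the reactant end of the path, in electronic energy at B3LYP-D3(BJ)/def2-SVP in the gas phase. The same calculation places beside it a barrier of 13.9 kcal/mol above the minimum at the reactant end of the path, in electronic energy at ωB97M-V/def2-TZVP//B3LYP-D3(BJ)/def2-SVP in the gas phase. The path runs in one stage.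

Back to H1, with C4 on one side and C1 on the other. What are its two distances at the closing point of our walk? 95% into the stretch of the path in which the bonds change, the electronic energy at B3LYP-D3(BJ)/def2-SVP in the gas phase stands at 4.4 kcal/mol below the minimum at the reactant end of the path; H1-C4 is 1.11 Å long (bond order 0.86), H1-C1 is 1.95 Å long (0.05).

The path goes on beyond the point at 95% of that stretch: the energy there is still 14.0 kcal/mol above the minimum at the product end of the path. The step as drawn comes to a reaction energy of -18.4 kcal/mol between the minima at the two ends of the path, in electronic energy at B3LYP-D3(BJ)/def2-SVP in the gas phase.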